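As drawn, the reactant has an oxide oxygen on the nitrogen at one end of a three-carbon chain and a para-bromophenyl group at the other: `C[N+:4](C)([O-:6])[CH2:1]/[CH:8]=[CH:2]/c1ccc(Br)cc1>>C[N:4](C)[O:6][C@H:2](c1ccc(Br)cc1)[CH:8]=[CH2:1]`.

As drawn, from left to right, this step is a [2,3]-Meisenheimer rearrangement of an allylic amine oxide.

In the reactant, N4 carries a formal positive charge and four substituents: two methyl groups, O6 with a formal negative charge, and the methylene carbon C1. C1 is joined to C8, and C8 is joined to C2 by a double bond drawn trans. C8 bears one hydrogen; C2 bears one hydrogen and the aryl ring. O6 and C2, the atoms that become bonded, stand at the two ends of the five-atom chain O6, N4, C1, C8, C2. C2-O6 forms and C1-N4 breaks. C8-C1 rises to a double bond, and C2-C8 drops to a single bond. In the product, O6 links the neutral N4 to C2, and both formal charges are gone. C2 is a stereocentre bearing O6, the aryl ring, one hydrogen and a vinyl group, with C1 as its terminal methylene carbon.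

Electronic energies in the gas phase, barriers from the reactant at its lowest located minimum; both levels on geometries from B3LYP-D3(BJ)/def2-SVP. This step's barrier reads 10.3 kcal/mol at B3LYP-D3(BJ)/def2-SVP and 13.1 kcal/mol at B3LYP-D3(BJ)/def2-TZVP, a move by +2.8 kcal/mol. Of its class 33 steps are computed alike: for them that move has a median of +2.4 kcal/mol, and eight of ten lie between +1.1 kcal/mol and +3.2 kcal/mol: this step lies inside that span. For a next step of this class computed alike, add the class's median to its barrier at B3LYP-D3(BJ)/def2-SVP and allow 1.3 kcal/mol either way for the barrier at B3LYP-D3(BJ)/def2-TZVP: the sum lay that near in eight of ten or more of the steps counted. If nothing is added, this step's barrier at B3LYP-D3(BJ)/def2-SVP is 2.8 kcal/mol off the one at B3LYP-D3(BJ)/def2-TZVP; adding the median gives 12.7 kcal/mol and leaves 0.4 kcal/mol: within the allowance. This step is one of the 33 steps counted. B3LYP-D3(BJ)/def2-TZVP puts this step's barrier too low: on the same geometries ωB97M-V/def2-TZVP gives 22.1 kcal/mol.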